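The first thought on seeing the structures goes to the ring that has to close: `[CH:9]#[N+:1][S-:2].C[C:8](c1cccnc1)=[CH2:6]>>C[C@:8]1(c2cccnc2)[CH:9]=[N:1][S:2][CH2:6]1`. The product is a five-membered ring, in which nitrogen and sulfur stay bonded to each other. As drawn, from left to right, this step is a 1,3-dipolar cycloaddition of a nitrile sulfide to an alkene. Partner A is `[CH:9]#[N+:1][S-:2]`, which bears N1, S2 and C9, and partner B is `[CH2:6]=[C:8](C)c1cccnc1`, which bears C6 and C8. The drawing asks for two new bonds: C9-C8 forms and S2-C6 forms, while C8-C6 drops to a single bond and C9-N1 drops to a double bond. C8 carries a methyl group and a pyridine ring, and C6 is a bare methylene end.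

The forecaster pictured partner A as a fleeting, high-energy dipole with a weak sulfur-nitrogen bond. Such a molecule should be reactive toward the alkene, and the ring closure should be strongly exothermic. The forecaster concluded that both features pointed to an easy addition, with long forming bonds at the transition state. It judged C6 to be the more accessible end of the alkene. It reasoned that conjugation with the pyridine ring should ease any charge or radical character building at C8. It also argued that the large sulfur atom could make a productive contact at a longer distance. The forecaster expected S2-C6 to be relatively advanced for a sulfur bond and C9-C8 to be comparatively long for a carbon-carbon bond. The two distances were expected to end up close to each other. The forecaster assumed only a mild cost for attack at C8, and it judged the transition state to be early.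

In the calculation, the path has a single stage. The closed ring gives the scale for the two new bonds, with C9-C8 at 1.53 Å at the product end of the path and S2-C6 at 1.85 Å. The optimised saddle point has C9-C8 at 2.24 Å at the transition state. The forecast of 2.45 Å for C9-C8 was 0.21 Å too long. On the sulfur side the contact stands at S2-C6 at 2.71 Å. The forecast of 2.50 Å for S2-C6 was 0.21 Å too short.

How far have the bonds come at that point? Here by bond order is meant the Wiberg bond order in the IAO basis, by charge the IAO charge, at B3LYP-D3(BJ)/def2-SVP. The bond order of C9-C8 at the transition state, 0.27, and that of S2-C6, 0.29, are about the same. The partners' original multiple bonds stand beside them with a C9-N1 bond order of 2.24 at the transition state and a C8-C6 bond order of 1.57. In terms of progress, C9-C8 stands at 28% of its change in bond order, and S2-C6 stands at 29% of its change in bond order. Put as a comparison of the two, at the transition state, S2-C6 and C9-C8 are about equally far along. The two forming bonds have made 29% of their change in bond order on average at the transition state. As for the position of the saddle point on the path, the blind forecast that the transition state would be early holds: the saddle point is early.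

The energies come next, and energies are given in electronic energy at ωB97M-V/def2-TZVP//B3LYP-D3(BJ)/def2-SVP in the gas phase, unless something else is named, and a barrier is counted from the separated molecules. The frontier orbitals of partner A are the HOMO of partner A at -6.3 eV at B3LYP-D3(BJ)/def2-SVP and the LUMO of partner A at -0.7 eV at B3LYP-D3(BJ)/def2-SVP. Those of partner B are the HOMO of partner B at -6.5 eV at B3LYP-D3(BJ)/def2-SVP and the LUMO of partner B at -1.3 eV at B3LYP-D3(BJ)/def2-SVP. Across the two partners, the gap from the HOMO of partner B to the LUMO of partner A at B3LYP-D3(BJ)/def2-SVP, 5.9 eV, is larger than the gap from the HOMO of partner A to the LUMO of partner B at B3LYP-D3(BJ)/def2-SVP, 5.0 eV. Reaching the saddle point also demands a change of shape from each molecule. The electronic distortion energy of partner A at B3LYP-D3(BJ)/def2-SVP in the gas phase, 15.1 kcal/mol, is larger than that of partner B, 5.8 kcal/mol. Once distorted, the two partners meet with an electronic interaction energy of -16.4 kcal/mol between the two distorted partners at the transition state at B3LYP-D3(BJ)/def2-SVP in the gas phase. The step as a whole comes with a -50.2 kcal/mol reaction energy in electronic energy between the separate, relaxed molecules of the two sides at ωB97M-V/def2-TZVP//B3LYP-D3(BJ)/def2-SVP in the gas phase.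

The height of the saddle point remains. A first figure for it is a barrier of 4.6 kcal/mol in electronic energy above the separated molecules at B3LYP-D3(BJ)/def2-SVP in the gas phase. The companion figure is a barrier of 8.8 kcal/mol in electronic energy above the separated molecules at ωB97M-V/def2-TZVP//B3LYP-D3(BJ)/def2-SVP in the gas phase. The blind forecast of 10.0 kcal/mol for the barrier in electronic energy above the separated molecules at ωB97M-V/def2-TZVP//B3LYP-D3(BJ)/def2-SVP in the gas phase was 1.2 kcal/mol too high, which counts as a hit.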